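Which bonds have to be made here, and which have to go? Start from the reaction as drawn, `C[C:2]#[N+:6][CH2-:7].C[C:5]#[C:8]c1cccc([N+](=O)[O-])c1>>C[C:2]1=[N:6][CH2:7][C:8](c2cccc([N+](=O)[O-])c2)=[C:5]1C`, and you can name them: C2-C5 forms and C7-C8 forms. The step drawn here, read from left to right, is a 1,3-dipolar cycloaddition of a nitrile ylide to an alkyne.

And what has to be broken? Compare the two sides and you will find that every pair of atoms bonded on the left is still bonded on the right. What you see instead is a change of bond type: C5-C8 is a triple bond on the left, and C5-C8 drops to a double bond on the right.

Now take the molecules one at a time. What is the partner on the left? It is the nitrile ylide `[CH2-:7][N+:6]#[C:2]C`, and its reacting atoms form a chain of three: C2, N6 and C7. C7 is a methylene end with two hydrogens, drawn with a formal minus charge. N6 stands in the middle, drawn with a formal plus charge. C2 has a triple bond to N6 and carries a methyl group.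

What does the other partner bring? The alkyne `C[C:5]#[C:8]c1cccc([N+](=O)[O-])c1` has its triple bond between C5 and C8, and neither of these carbons bears a hydrogen. C5 carries a methyl group. C8 carries a benzene ring, and that ring has a nitro group meta to C8.

Which end meets which? Read the labels and you have it: C2, with its methyl group, bonds to C5, which has a methyl group too. C7, the methylene end, bonds to C8, the carbon with the benzene ring.

Where does that leave you? Look at the product, `C[C:2]1=[N:6][CH2:7][C:8](c2cccc([N+](=O)[O-])c2)=[C:5]1C`. It has a ring of five atoms, and you can walk round it: C2, C5, C8, C7, N6. C2 now has a double bond to N6 and C5 has a double bond to C8, with a methyl group still on each of C2 and C5. C7 keeps its two hydrogens and lies between N6 and C8. The formal charges on N6 and C7 are gone from the drawing, and the nitro group is drawn the same on both sides.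

How far a bond has come means the share that it has made of its change in Wiberg bond order between the path's two ends; energies are electronic, at B3LYP-D3(BJ)/def2-SVP, in the gas phase, counted from the complex of the two partners. 10.7 kcal/mol up to the saddle point, -85.3 kcal/mol from end to end of the path. The saddle point has C2-C5 at 2.33 Å (bond order 0.24) and C7-C8 at 2.63 Å (bond order 0.15). There the two forming bonds have come 19% of their way on the mean; in its class, 207 steps computed alike, the median is 19% and eight of ten lie between 16% and 20%: this step lies at that median. These steps split at their median reaction energy, -86.8 kcal/mol: the more downhill half has its saddle points at a median of 18%, the other half at 19%: within a point of each other: in this class the two halves do not part; this step is of the less downhill half. Three classes, computed alike and ordered by their median reaction energies, each with that median and, behind it, the median of how far the bonds have come at its saddle points: this step's class, 207 steps: -86.8 kcal/mol, 19%; a 1,3-dipolar cycloaddition of a diazo compound to a nitrile, 61 steps: -9.4 kcal/mol, 33%; a five-centre loss of nitrous acid from a nitroalkane, 46 steps: +17.8 kcal/mol, 61%. On a next step of this step's class allow for 3 points to either side of the class's median: eight of ten or more of its steps lie within that.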